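`[CH2:2]=[CH:4][CH:8]=[O:7].C1CO[CH:5]=[CH:9]C1`

The ring of atoms in which the bonds change has six members at the saddle point: C2, C4, C8, O7, C5 and C9. You can pick them out in the reaction as drawn: `[CH2:2]=[CH:4][CH:8]=[O:7].C1CO[CH:5]=[CH:9]C1>>C1CO[C@H:5]2[O:7][CH:8]=[CH:4][CH2:2][C@H:9]2C1`. As drawn, from left to right, this step is a hetero-Diels-Alder reaction of a heterodiene with an alkene. What is the heterodiene? It is `[CH2:2]=[CH:4][CH:8]=[O:7]`, a chain of four heavy atoms: the methylene end C2, double-bonded to C4, and then C8, which carries one hydrogen and a double bond to O7. And the alkene? It is `[CH:9]1=[CH:5]OCCC1`, a six-membered ring with one oxygen, and its double bond is C9-C5; C5 bears that ring oxygen, and C9 bears a ring methylene. Which bonds change? C2-C9 forms and O7-C5 forms. C2-C4 drops to a single bond, C8-O7 drops to a single bond, C9-C5 drops to a single bond, and C4-C8 rises to a double bond. What is new in `[CH:4]1=[CH:8][O:7][C@@H:5]2OCCC[C@@H:9]2[CH2:2]1`? A second six-membered ring, which shares C5-C9 with the old one and holds O7 and the new double bond. C5 now bears two oxygens, and C9 bears the methylene C2. The saddle point is endo. The two barriers told here count from the separated molecules; in this class two molecules meet at the saddle point; all at B3LYP-D3(BJ)/def2-SVP in the gas phase, the geometries and harmonic frequencies too. Vibrations keep half a quantum each even at absolute zero: the zero-point energy; its change on the way to the saddle point goes into the barrier. This step's barrier: 17.0 kcal/mol in electronic energy, 18.9 kcal/mol with zero-point energy; the correction is +1.9 kcal/mol. Counted over 153 of the class's steps, the correction has a median of +1.7 kcal/mol; the middle four fifths reach from +1.4 kcal/mol to +2.0 kcal/mol; the step told here lies inside that range. The rule to carry over: electronic barrier plus 1.7 kcal/mol gives the barrier with zero-point energy, within 0.3 kcal/mol for at least four in five counted steps. The rule's answer for this step is 18.7 kcal/mol, the calculated barrier 18.9 kcal/mol; they part by 0.2 kcal/mol: inside the margin.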